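Two bonds have to be made in `CC(=O)/[CH:1]=[N+:7](/C)[O-:8].FC(F)(F)[N:3]=[CH2:2]>>CC(=O)[C@H:1]1[N:7](C)[O:8][N:3](C(F)(F)F)[CH2:2]1`: C1-C2 and O8-N3. C1-N7 drops to a single bond, and so does C2-N3. On the left, C1 carries the carbonyl group of an acetyl unit, while N7 carries a methyl group and O8, with a formal positive charge on N7 and a formal negative charge on O8. In the partner, C2 is a methylene end and N3 carries the trifluoromethyl group. The drawn product holds a ring of five atoms: C1, N7, O8, N3 and C2, with both formal charges gone.

The step drawn here, read from left to right, is a 1,3-dipolar cycloaddition of a nitrone to an imine. This way round is one of two ways in which these two partners could add; calculation alone does not settle which way such partners take in an experiment.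

What does the saddle point look like? It was optimised at B3LYP-D3(BJ)/def2-SVP in the gas phase, as were the minima on both sides, and every other level below is a single point on those structures. The reacting atoms there form a ring of five atoms, in an endo shape, with the carbonyl group on C1 s-trans.

How high is the barrier, and what does each level make of it? For the energies, here the level is B3LYP-D3(BJ)/def2-SVP in the gas phase, energies are told in electronic energy and a barrier is measured from the separated molecules, save where something else is named. The calculation puts this step at a barrier of 12.1 kcal/mol at B3LYP-D3(BJ)/def2-SVP in the gas phase, in electronic energy, above the separated molecules.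

A single point with a second basis set yields a barrier of 12.5 kcal/mol at B3LYP-D3(BJ)/6-31G(d)//B3LYP-D3(BJ)/def2-SVP in the gas phase, in electronic energy, above the separated molecules. The next single point, with another functional and another basis set, comes to a barrier of 20.2 kcal/mol at M06-2X/def2-TZVP//B3LYP-D3(BJ)/def2-SVP in the gas phase, in electronic energy, above the separated molecules. The remaining one stands at a barrier of 19.5 kcal/mol at ωB97X-D/def2-TZVP//B3LYP-D3(BJ)/def2-SVP in the gas phase, in electronic energy, above the separated molecules.

Now the closed ring: what separates it from the two starting molecules? The structures of the two sides carry a reaction energy of 3.8 kcal/mol at B3LYP-D3(BJ)/def2-SVP in the gas phase, in electronic energy, between the separate, relaxed molecules of the two sides. The single point with the second basis set yields a reaction energy of 2.9 kcal/mol at B3LYP-D3(BJ)/6-31G(d)//B3LYP-D3(BJ)/def2-SVP in the gas phase, in electronic energy, between the separate, relaxed molecules of the two sides. The next one comes to a reaction energy of 1.9 kcal/mol at M06-2X/def2-TZVP//B3LYP-D3(BJ)/def2-SVP in the gas phase, in electronic energy, between the separate, relaxed molecules of the two sides, and the remaining one stands at a reaction energy of 4.2 kcal/mol at ωB97X-D/def2-TZVP//B3LYP-D3(BJ)/def2-SVP in the gas phase, in electronic energy, between the separate, relaxed molecules of the two sides.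

How far does each barrier lie from the one at the level of the geometry? In the calculation, with B3LYP-D3(BJ)/def2-SVP as the reference, B3LYP-D3(BJ)/6-31G(d)//B3LYP-D3(BJ)/def2-SVP moves the barrier, counted from the separated molecules, by no more than 0.4 kcal/mol, in electronic energy in the gas phase: the two values count as about the same. For the next level, with B3LYP-D3(BJ)/def2-SVP as the reference, M06-2X/def2-TZVP//B3LYP-D3(BJ)/def2-SVP gives a barrier, counted from the separated molecules, that is 8.1 kcal/mol higher, in electronic energy in the gas phase. For the remaining level, with B3LYP-D3(BJ)/def2-SVP as the reference, ωB97X-D/def2-TZVP//B3LYP-D3(BJ)/def2-SVP gives a barrier, counted from the separated molecules, that is 7.4 kcal/mol higher, in electronic energy in the gas phase.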